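`C1CC1[N+:2](=[CH2:3])[O-:1].CO[C:6](C)=[CH2:7]`

What does exchanging the methoxy group on C6 for a trifluoromethyl group do to the barrier of this ring-forming addition and to its transition state?

The two structures differ in one group only. The alkene partner carries a methyl group on C6 in both members, and beside it a methoxy group in one, `C=C(C)OC`, and a trifluoromethyl group in the other, `C=C(C)C(F)(F)F`. The other partner is the same in both, `C1CC1[N+:2](=[CH2:3])[O-:1]`. With the trifluoromethyl group the whole reaction is `C1CC1[N+:2](=[CH2:3])[O-:1].C[C:6](C(F)(F)F)=[CH2:7]>>C[C@@:6]1(C(F)(F)F)[O:1][N:2](C2CC2)[CH2:3][CH2:7]1`. Two bonds form, C3-C7 and O1-C6, and a ring of five atoms closes: O1, N2, C3, C7 and C6. The varied group sits directly on C6, an atom that gains a new bond, and C7, the other alkene carbon, carries hydrogens alone.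

Two questions are open. How high is the barrier in each member? What happens at O1-C6, and what at C3-C7?

As for the energies, the level is ωB97M-V/def2-TZVP//B3LYP-D3(BJ)/def2-SVP in the gas phase, the energies are given in electronic energy and a barrier is counted from the separated molecules, unless something else is named. Going from the methoxy member to the trifluoromethyl member lowers the barrier in electronic energy above the separated molecules at ωB97M-V/def2-TZVP//B3LYP-D3(BJ)/def2-SVP in the gas phase by 3.4 kcal/mol, from 14.9 kcal/mol to 11.5 kcal/mol.

Now the transition states. For what follows, by bond order is meant the Wiberg bond order in the IAO basis, at B3LYP-D3(BJ)/def2-SVP. The bond to ask about is O1-C6, the one that ends on the carbon bearing the varied group. In the calculation, O1-C6 at the transition state of the trifluoromethyl member, 2.18 Å, is shorter than that bond at the transition state of the methoxy member, 2.31 Å. C3-C7 is the other new bond. The optimised structures have C3-C7 at 2.11 Å at the transition state of the methoxy member and C3-C7 at 2.08 Å at the transition state of the trifluoromethyl member.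

How far have the two forming bonds come? The mean share of their change in bond order that the two forming bonds have made at the transition state of the methoxy member, 35%, and that at the transition state of the trifluoromethyl member, 39%, are about the same. The transition state is early in both members. How evenly do the two bonds change? The calculation arrives at a synchronicity of 0.76 at the transition state of the methoxy member and a synchronicity of 0.81 at the transition state of the trifluoromethyl member.

Where does the step end? The reaction energy in electronic energy between the separate, relaxed molecules of the two sides at ωB97M-V/def2-TZVP//B3LYP-D3(BJ)/def2-SVP in the gas phase for the methoxy member, -38.5 kcal/mol, and that for the trifluoromethyl member, -37.5 kcal/mol, are about the same.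

Does the barrier go along with the O1-C6 distance at the transition state in this pair?

In this pair the lower barrier in electronic energy above the separated molecules at ωB97M-V/def2-TZVP//B3LYP-D3(BJ)/def2-SVP in the gas phase goes with the shorter O1-C6 distance at the transition state.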